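`C=[CH:3][C:8](=C)/[N:2]=[CH:7]\C`

C3-N2 forms. C8-C3 breaks. The step as drawn is `C=[CH:3][C:8](=C)/[N:2]=[CH:7]\C>>C=[CH:3]/[N+:2]([C-:8]=C)=[CH:7]/C`. The bonds that change in this step: a carbon-nitrogen bond forms and a carbon-carbon bond breaks; the members of its class, steps that start from one molecule, drawn from two public data sets and recomputed here, share this pattern. For the class it counts which bonds change and which of them share an atom, nothing else in the molecule; no member has more than 10 non-hydrogen atoms.

The starting material is one open-chain molecule of six carbons and one nitrogen, and it is drawn neutral throughout. Its hub is C8, a carbon with three neighbours: a methylene end held by a double bond, the vinyl carbon C3, and the nitrogen N2. C3 carries one hydrogen and a methylene end of its own, again by a double bond, and a single bond joins it to C8. N2 is an imine nitrogen, single-bonded to C8 and double-bonded to C7. C7 carries one hydrogen and a methyl group. The product is an isomer of this molecule with two formal charges on neighbouring atoms. The vinyl group now stands on nitrogen through the new bond C3-N2. N2 bears three carbons, C3, C7 and C8, and a formal positive charge. C8 is left with two neighbours, N2 and its methylene end, and a formal negative charge.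

In this class one molecule passes through the saddle point; level, geometries and harmonic frequencies: B3LYP-D3(BJ)/def2-SVP, gas phase; both barriers count from the minimum at the reactant end of the path. The zero-point energy is the vibrational energy left at absolute zero; the saddle point's share less the starting point's is added to the electronic barrier. This step's barrier goes from 86.0 kcal/mol in electronic energy to 83.0 kcal/mol with zero-point energy: by -3.0 kcal/mol. The class is counted over 250 steps: their median correction is -2.1 kcal/mol, and four in five of them fall between -3.1 kcal/mol and -1.7 kcal/mol; the step told here lies inside that range. With only the electronic barrier of a further step in hand: take off 2.1 kcal/mol, keep 1.0 kcal/mol as margin; at least four of five counted steps lay inside. What the median correction gives here, 83.9 kcal/mol, misses the computed 83.0 kcal/mol by 0.9 kcal/mol: inside the margin.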